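`CO[c:1]1o[cH:9][cH:8][cH:5]1.C1CC1[CH:6]=[O:2]>>CO[C@:1]12O[C@H:9]([CH:8]=[CH:5]1)[O:2][C@H:6]2C1CC1`

`CS[c:1]1o[cH:9][cH:8][cH:5]1.C1CC1[CH:6]=[O:2]>>CS[C@@:1]12O[C@@H:9]([CH:8]=[CH:5]1)[O:2][C@@H:6]2C1CC1`

The pair shown is made of two reactions of a single class: from left to right as drawn, a hetero-Diels-Alder reaction of a diene with a heterodienophile each time.

One swap separates the two drawings: the methoxy member carries a methoxy group on C1, the methylthio member a methylthio group on that same carbon. On the left-hand side of each reaction stand two molecules: a furan with that group on C1, a ring carbon next to the ring oxygen, and cyclopropanecarbaldehyde, whose C6 bears the cyclopropyl ring and is double-bonded to O2. On the right-hand side stands one bicyclic molecule. It has two bonds that the left-hand side lacks: C1-C6 forms, and C9-O2 forms. C9 is the other ring carbon next to the furan oxygen, so that oxygen now bridges C1 and C9, and a six-membered ring closes through C1, C5, C8, C9, O2 and C6. No link between two atoms is gone. C6-O2 drops to a single bond, C1-C5 drops to a single bond and C8-C9 drops to a single bond, while C5-C8 rises to a double bond. The changed group sits directly on C1, an atom whose bonds change, on both sides: on the left at a ring carbon of the furan, on the right at a bridgehead that also holds the bridging oxygen, C5 and C6.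

The same structures, those optimised in the gas phase, are used in both media; which member has the lower, that is the more negative, reaction energy is said only for differences above 1.0 kcal/mol; either member's reaction energy is a difference between the separate, relaxed molecules of the two sides: right-hand side less left-hand side; neither the kind of energy nor the level changes: each number is an electronic reaction energy at B3LYP-D3(BJ)/def2-SVP.

In the gas phase the reaction energy of the methoxy member is 5.8 kcal/mol and that of the methylthio member 8.1 kcal/mol; the methoxy member's reaction energy is the lower of the two, by 2.3 kcal/mol.

The methoxy member's reaction energy in a conductor-like polarizable continuum model of acetonitrile amounts to 8.2 kcal/mol, the methylthio member's to 9.7 kcal/mol, so that the methoxy member lies 1.5 kcal/mol lower.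

Subtracting the methoxy member's reaction energy from the methylthio member's gives the energy of a formal exchange: the methylthio member's reaction forwards, the methoxy member's backwards.

The methoxy member's reaction energy shifts by +2.4 kcal/mol between the gas phase and the conductor-like model of acetonitrile; the methylthio member's shifts by +1.6 kcal/mol; with its sign, the difference is +2.3 kcal/mol before and +1.5 kcal/mol after the change, 0.8 kcal/mol apart.

For this class the count runs over 479 pairs, which draw on 470 reactions: the median shift of a reaction energy is 2.1 kcal/mol in size, the median change of a difference 0.6 kcal/mol; eight in ten differences change by 1.3 kcal/mol or less; a lower member is named in the gas phase in 337 pairs; in the conductor-like model of acetonitrile that member stays lower in 318, gives way in 1, and the call is too close in 18; this pair is part of that count.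

Looking ahead to the next pair of this class, the difference in the gas phase is kept as the estimate in the conductor-like model of acetonitrile, with 1.3 kcal/mol either way covering eight cases out of ten; of the 337 ranked pairs the ranking survives in 318; the 0.6 kcal/mol of a difference compares with 2.1 kcal/mol for a reaction energy on its own: at least double; the accuracy of the continuum model is not what these counts test.

This pair's own difference changes by 0.8 kcal/mol between the two settings, within the rule's 1.3 kcal/mol; in the gas phase as in the conductor-like model of acetonitrile, the lower reaction energy belongs to the methoxy member.

How often such an estimate holds was counted on some computed cases of the class; for further cases it may hold less often.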